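What can be read off the drawings before any energy is asked for? In the diene `[CH2:8]=[CH:6]/[CH:4]=[CH:2]/[N+](=O)[O-]` a nitro group sits on C2, and C8 is a bare methylene end. In the alkene `N#C/[CH:3]=[CH:1]/C#N` a cyano group sits on each of C1 and C3, the two on opposite sides of the double bond. The bonds C8-C3 and C2-C1 form, and the product `N#C[C@H]1[C@H](C#N)CC=C[C@@H]1[N+](=O)[O-]` is a cyclohexene in which the nitro carbon stands next to a cyano carbon.

How high would one put the climb from this alone? The forecaster reasoned that the nitro group pulls electron density out of the diene and that the cyano groups do the same to the alkene. Both partners would then be poor in electrons, and the forecaster expected the barrier to lie above that of an unsubstituted pair. For the reaction energy it reasoned that the trade of pi bonds for sigma bonds should release energy, but that the lost conjugation of the nitro and cyano groups should take some of it back.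

A barrier means nothing until its convention is fixed: unless something else is named, an energy here is an electronic energy at ωB97M-V/def2-TZVP on geometries from B3LYP-D3(BJ)/def2-SVP in the gas phase, and a barrier is counted from the separated molecules. For this saddle point, whose reacting atoms form a ring of six, the calculation finds a barrier of 20.0 kcal/mol in electronic energy above the separated molecules at ωB97M-V/def2-TZVP//B3LYP-D3(BJ)/def2-SVP in the gas phase. On the height of the climb, the blind forecast of 24.0 kcal/mol for the barrier in electronic energy above the separated molecules at ωB97M-V/def2-TZVP//B3LYP-D3(BJ)/def2-SVP in the gas phase lies 4.0 kcal/mol over the calculated value. The blind forecast of -31.0 kcal/mol for the reaction energy in electronic energy between the separate, relaxed molecules of the two sides at ωB97M-V/def2-TZVP//B3LYP-D3(BJ)/def2-SVP in the gas phase lies 13.1 kcal/mol over the calculated value.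

Is that the only number this saddle point can carry? Take the kind of energy to begin with. With vibrations counted at their ground state, going from electronic energy to electronic energy with zero-point energy at B3LYP-D3(BJ)/def2-SVP in the gas phase raises the barrier, counted from the separated molecules, by 1.7 kcal/mol. As for the thermal terms, going from electronic energy to enthalpy at B3LYP-D3(BJ)/def2-SVP in the gas phase moves the barrier, counted from the separated molecules, by 0.9 kcal/mol, which counts as about the same. The free energy of activation is the difference in free energy between the saddle point and the starting molecules, the quantity that enters the rate constant. Here going from electronic energy to free energy (harmonic, 1 atm) at B3LYP-D3(BJ)/def2-SVP in the gas phase raises the barrier, counted from the separated molecules, by 14.5 kcal/mol. What does the handling of the soft vibrations do? With them damped, going from electronic energy to free energy (low modes after Grimme, 1 atm) at B3LYP-D3(BJ)/def2-SVP in the gas phase raises the barrier, counted from the separated molecules, by 15.2 kcal/mol.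

What does the method do on fixed geometries? The answer comes side by side: keeping the structures of the saddle point and of the minima on both sides as B3LYP-D3(BJ)/def2-SVP gave them, the barrier in electronic energy above the separated molecules in the gas phase is 14.0 kcal/mol at B3LYP-D3(BJ)/def2-SVP, 17.8 kcal/mol at B3LYP-D3(BJ)/def2-TZVP, 17.9 kcal/mol at ωB97X-D/def2-SVP, 21.6 kcal/mol at ωB97X-D/def2-TZVP and 20.0 kcal/mol at ωB97M-V/def2-TZVP.

Which figure belongs to a rate at unit concentration? With that standard state and the damped low modes, the same saddle point has a barrier of 33.3 kcal/mol in free energy (low modes after Grimme, 1 M) above the separated molecules at ωB97M-V/def2-TZVP//B3LYP-D3(BJ)/def2-SVP in the gas phase.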